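What can be read off the drawing before any number is asked for? The reactant `[CH2:2]=[CH:4][CH2:1][O:8][c:11]1[cH:12][cH:3][c:7](C2CC2)[cH:10][cH:5]1` is a benzene ring that carries an allyloxy group on C11 and a cyclopropyl group on C7, the position opposite C11. O8 joins C11 to the methylene carbon C1, and the allyl chain runs on through C4 to the terminal carbon C2. C12 is the ring carbon next to C11 and bears a hydrogen. In the product `[CH2:1]=[CH:4][CH2:2][C@@H:12]1[CH:3]=[C:7](C2CC2)[CH:10]=[CH:5][C:11]1=[O:8]` the allyl group sits on C12 through C2, and O8 has become a carbonyl oxygen on C11. So C12-C2 forms and O8-C1 breaks. The whole change, with labels, is `C1CC1[c:7]1[cH:3][cH:12][c:11]([O:8][CH2:1][CH:4]=[CH2:2])[cH:5][cH:10]1>>C1CC1[C:7]1=[CH:3][C@@H:12]([CH2:2][CH:4]=[CH2:1])[C:11](=[O:8])[CH:5]=[CH:10]1`. Six atoms, C12, C11, O8, C1, C4 and C2, make up the ring of the transition state, and its shape is a chair.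

What would one expect from this alone? The forecaster reasoned that the two bond changes belong to a single pericyclic event without an intermediate, so the path should run in one stage. It reasoned that the release of the oxygen bond carries the cost while the new carbon-carbon bond pays for it, so O8-C1 should change before C12-C2. The forecaster judged that the loss of the intact benzene ring should make the barrier high. The forecaster thought that the cyclopropyl group would change this barrier only slightly. The dienone was expected to lie above the ether, and the forecaster concluded that the transition state would be central.

To check any of this, two conventions have to be fixed. On the energies, the level is B3LYP-D3(BJ)/def2-SVP in the gas phase and the energies are given in electronic energy, unless something else is named; a barrier is counted from the minimum at the reactant end of the path. On the bonds, by bond order is meant the Wiberg bond order in the IAO basis.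

Where do the two reacting bonds stand at the reactant end of the stretch, and what has been paid by then? In the calculation, at 3% of the stretch of the path in which the bonds change the electronic energy at B3LYP-D3(BJ)/def2-SVP in the gas phase is 12.3 kcal/mol above the minimum at the reactant end of the path, with C12-C2 at 2.62 Å (bond order 0.04), O8-C1 at 1.50 Å (0.88).

The next thing to know is where the top of the path lies. On the position, the blind forecast that the transition state would be central holds: judged by how far the bond changes have come, the transition state is central. How high is that top? The path itself has a barrier in electronic energy above the minimum at the reactant end of the path at B3LYP-D3(BJ)/def2-SVP in the gas phase that comes to 33.4 kcal/mol. Single points on the same geometries yield a barrier in electronic energy above the minimum at the reactant end of the path at ωB97M-V/def2-TZVP//B3LYP-D3(BJ)/def2-SVP in the gas phase that comes to 39.3 kcal/mol. Against the path's own value, the blind forecast of 31.0 kcal/mol for the barrier in electronic energy above the minimum at the reactant end of the path at B3LYP-D3(BJ)/def2-SVP in the gas phase came out 2.4 kcal/mol too low.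

Is there any resting place between the two ends? The blind forecast that the path would run in one stage holds: the path runs in one stage.

Which of the two bonds moves ahead of the other? As to the sequence, the forecast that O8-C1 would change before C12-C2 along the path holds: along the path O8-C1 changes before C12-C2.

What remains to look at is the product end, where C2 should be sought at C12 and C1 away from O8. There, at 99% of the stretch of the path in which the bonds change the electronic energy at B3LYP-D3(BJ)/def2-SVP in the gas phase is 18.4 kcal/mol above the minimum at the reactant end of the path, with C12-C2 at 1.64 Å (bond order 0.87), O8-C1 at 2.53 Å (0.04).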